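`C[C:4]1=[C:2](c2ncco2)[O:5][C:1](=[O:9])[C:8]1=[O:3]`

The reactant is built on a five-membered ring with one oxygen in it. C1 carries the exocyclic oxygen O9 as a carbonyl group and sits between the ring oxygen O5 and C8. C8 carries a second carbonyl oxygen, O3, so two carbonyl carbons stand side by side in the ring. C4 bears a methyl group and is joined by a double bond to C2. C2 bears the oxazole ring and is also bonded to the ring oxygen O5. As drawn, with labels on the reacting atoms, the reaction is `C[C:4]1=[C:2](c2ncco2)[O:5][C:1](=[O:9])[C:8]1=[O:3]>>C[C:4]([C:2](c1ncco1)=[O:5])=[C:8]=[O:3].[C-:1]#[O+:9]`.

As drawn, from left to right, this step is a loss of carbon monoxide from a furan-2,3-dione to an alpha-oxoketene.

The drawing fixes what has to change. O5-C1 breaks and C1-C8 breaks, so C1 leaves with O9 as carbon monoxide, and C1-O9 rises to a triple bond. The other four ring atoms stay joined as an open chain. O5-C2 rises to a double bond, which makes C2 a carbonyl carbon that still bears the oxazole ring. C4-C2 drops to a single bond, and C8-C4 rises to a double bond. C8 thereby becomes the central carbon of the ketene, with O3 on one side and C4 on the other, and C4 keeps its methyl group. The drawing leaves open how the two breaking bonds at C1 are timed and what the step costs.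

The forecaster reasoned that a bond between two carbonyl carbons should be weak. It expected C1-C8 to stretch readily with C1 still held by O5. The forecaster argued that O5-C1 should gain some stabilization as C1-C8 lengthened, because the lone pair on O5 could donate into the emerging carbon monoxide. From the structures one would therefore expect C1-C8 to change before O5-C1. The forecaster pictured a single stage with no intermediate. The forecaster reasoned that the step should be uphill in electronic energy, since it would trade a strong ring bond and an ester bond for carbon monoxide and a cumulene. It expected the transition state to sit near the middle of the path for that reason. The forecaster inferred the height of the barrier from how readily such rings should lose carbon monoxide.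

With those expectations set out, the path can be followed from the reactant end. What follows is electronic energy at B3LYP-D3(BJ)/def2-SVP in the gas phase wherever nothing else is named, with each barrier counted from the minimum at the reactant end of the path. The bond orders are of Wiberg's kind, in the IAO basis. What there is to look at is the pair of ring bonds at C1, their lengths and their bond orders.

49% into the stretch of the path in which the bonds change, the electronic energy at B3LYP-D3(BJ)/def2-SVP in the gas phase stands at 33.0 kcal/mol above the minimum at the reactant end of the path; O5-C1 is 2.09 Å long (bond order 0.23), C1-C8 is 2.10 Å long (0.35).

Where does the transition state lie? The transition state lies at 52% of the stretch of the path in which the bonds change. The saddle point stands at the top of a barrier in electronic energy above the minimum at the reactant end of the path at B3LYP-D3(BJ)/def2-SVP in the gas phase that comes to 33.1 kcal/mol. Beside that figure belongs a barrier in electronic energy above the minimum at the reactant end of the path at ωB97M-V/def2-TZVP//B3LYP-D3(BJ)/def2-SVP in the gas phase that comes to 31.8 kcal/mol. For the height of this climb, the blind forecast of 30.0 kcal/mol for the barrier in electronic energy above the minimum at the reactant end of the path at B3LYP-D3(BJ)/def2-SVP in the gas phase lies 3.1 kcal/mol under the calculated value. The blind forecast that the transition state would be central does not hold: judged by how far the bond changes have come, the transition state is late.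

Which of the two bonds at C1 moves first? O5-C1 reaches half of its change at 26% of the stretch of the path in which the bonds change; C1-C8 reaches half of its change at 43% of that stretch. Turning to their sequence, the blind forecast that C1-C8 would change before O5-C1 along the path does not hold: along the path O5-C1 changes before C1-C8. Now the shape of the profile: the forecast that the path would run in one stage holds: the path has a single stage.

Beyond the saddle point, the thing to follow is how much bonding remains between C1 and its two ring neighbours.

98% into the stretch of the path in which the bonds change, the electronic energy at B3LYP-D3(BJ)/def2-SVP in the gas phase stands at 28.7 kcal/mol above the minimum at the reactant end of the path; O5-C1 is 2.47 Å long (bond order 0.07), C1-C8 is 2.69 Å long (0.05). At 98% of that stretch the path is not yet at its end: the energy there lies 6.3 kcal/mol above the minimum at the product end of the path. The calculation gives a 22.4 kcal/mol reaction energy in electronic energy between the minima at the two ends of the path at B3LYP-D3(BJ)/def2-SVP in the gas phase. On the same geometries the more reliable ωB97M-V/def2-TZVP gives this step a reaction energy of +14.9 kcal/mol.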